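`N#Cc1ccc(/[CH:7]=[O+:1]/[BH3-:6])cc1`

Bonds to be made and broken here: H6-C7 has to form and B6-H6 has to break, read off `N#Cc1ccc(/[CH:7]=[O+:1]/[BH3-:6])cc1>>N#Cc1ccc([CH2:7][O:1][BH2:6])cc1`. The step drawn here, read from left to right, is a hydride shift from boron to carbon in the Lewis adduct of a borane and a carbonyl compound. One molecule goes in and one comes out: nothing joins and nothing leaves. Now the reactant, atom by atom. B6 is a boron carrying three hydrogens, and H6 is one of those three; the other two stay on B6 across the arrow. B6 has one other bond, to O1, for four bonds in all, and it carries the formal minus charge as drawn. O1 carries the formal plus charge, with a single bond to B6 and a double bond to C7. C7 is the carbonyl carbon of the adduct: besides O1 it bears one hydrogen of its own and a bond to a benzene ring. That ring is six-membered, with a cyano group on the ring carbon opposite the one bonded to C7. Ring and cyano group are drawn the same on both sides, and none of their bonds changes. B6 and C7 are not bonded to each other as drawn; O1 links them, so H6 has to pass from one end of a three-atom chain to the other. With the former H6 on C7, C7-O1 drops to a single bond. B6-O1 is drawn single on both sides. New in the product: C7 is a methylene carbon bearing the former H6 and its own hydrogen, O1 is a neutral oxygen with two single bonds, and B6 has three bonds, two of them to hydrogen, and no formal charge. Electronic energies in the gas phase, barriers from the reactant at its lowest located minimum; both levels on geometries from B3LYP-D3(BJ)/def2-SVP. This step's barrier reads 16.2 kcal/mol at B3LYP/def2-SVP and 15.4 kcal/mol at B3LYP-D3(BJ)/def2-SVP, a move by -0.8 kcal/mol. Eight of ten of the 151 steps of its class computed alike show a move between -1.8 kcal/mol and -0.5 kcal/mol, with a median of -1.0 kcal/mol: this step lies inside that span. A next step of this class computed alike: its barrier at B3LYP/def2-SVP plus the class's median, give or take 0.8 kcal/mol, is what to expect at B3LYP-D3(BJ)/def2-SVP: it held in eight of ten or more of these steps. For this step the sum is 15.2 kcal/mol and the barrier at B3LYP-D3(BJ)/def2-SVP 15.4 kcal/mol: 0.2 kcal/mol apart, within the allowance; with nothing added the two barriers lie 0.8 kcal/mol apart; this step is one of the 151 steps counted.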